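On the alkyne `C[C:9]#[C:7]c1cccc(C#N)c1`, C9 carries a methyl group and C7 carries an aryl ring with a cyano group at its meta position. The partner `[CH:6]#[N+:8][NH-:2]` has one hydrogen on C6 at one end and one hydrogen on N2 at the other, with N8 in the middle, positively charged, and a negative charge on N2. The step as drawn is `[CH:6]#[N+:8][NH-:2].C[C:9]#[C:7]c1cccc(C#N)c1>>C[c:9]1[cH:6][n:8][nH:2][c:7]1-c1cccc(C#N)c1`. As drawn, from left to right, this step is a 1,3-dipolar cycloaddition of a nitrile imine to an alkyne.

Two bonds form, C6-C9 and N2-C7, and they close a five-membered ring. That ring puts the aryl ring on C7 next to N2 and the methyl group on C9. Each hydrogen stays on its atom, on C6 and on N2.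

The forecaster thought this small partner should be highly reactive toward a triple bond. It reasoned that the aryl ring on C7 would make this orientation the less well matched one, and that the distant cyano group should roughly cancel that penalty. The forecaster expected a downhill step, because two pi bonds would turn into two sigma bonds in a new aromatic ring; it judged that the lost conjugation between aryl ring and alkyne would pay back only part of that.

In the calculation the reacting atoms form a ring of five at the transition state. How high does that point stand? For the numbers that follow, unless something else is named, barriers are counted from the separated molecules and given in electronic energy, in the gas phase, at ωB97M-V/def2-TZVP//B3LYP-D3(BJ)/def2-SVP. For this saddle point the calculation gives a 10.5 kcal/mol barrier at ωB97M-V/def2-TZVP//B3LYP-D3(BJ)/def2-SVP in the gas phase, in electronic energy, above the separated molecules. The blind forecast of 12.0 kcal/mol for the barrier in electronic energy above the separated molecules at ωB97M-V/def2-TZVP//B3LYP-D3(BJ)/def2-SVP in the gas phase lies 1.5 kcal/mol over the calculated value and counts as a hit.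

From a second starting point, the saddle point stands at a 14.5 kcal/mol barrier at ωB97M-V/def2-TZVP//B3LYP-D3(BJ)/def2-SVP in the gas phase, in electronic energy, above the complex of the two partners.

Next comes the level of theory, with the geometries kept fixed. On the geometries optimised at B3LYP-D3(BJ)/def2-SVP, the saddle point's and those of the minima on both sides, the barrier in electronic energy above the separated molecules in the gas phase comes to 7.3 kcal/mol at B3LYP-D3(BJ)/def2-SVP, 12.1 kcal/mol at B3LYP/6-31G(d), 9.6 kcal/mol at B3LYP-D3(BJ)/def2-TZVP and 10.5 kcal/mol at ωB97M-V/def2-TZVP. Two of those moves can be spelled out. Going from B3LYP-D3(BJ)/def2-SVP to B3LYP/6-31G(d)//B3LYP-D3(BJ)/def2-SVP, in electronic energy in the gas phase, raises the barrier, counted from the separated molecules, by 4.8 kcal/mol. In the same way, going from B3LYP-D3(BJ)/def2-SVP to B3LYP-D3(BJ)/def2-TZVP//B3LYP-D3(BJ)/def2-SVP, in electronic energy in the gas phase, raises the barrier, counted from the separated molecules, by 2.3 kcal/mol.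

Last comes the medium, with two solvents and two continuum treatments of each. For the first solvent, going from the gas phase to a conductor-like polarizable continuum model of toluene at B3LYP-D3(BJ)/def2-SVP, in electronic energy, raises the barrier, counted from the separated molecules, by 1.4 kcal/mol, and going from the gas phase to the SMD (solvation model based on density) continuum model of toluene at B3LYP-D3(BJ)/def2-SVP, in electronic energy, moves the barrier, counted from the separated molecules, by 0.9 kcal/mol: the two values count as about the same. For the second, going from the gas phase to a conductor-like polarizable continuum model of acetonitrile at B3LYP-D3(BJ)/def2-SVP, in electronic energy, raises the barrier, counted from the separated molecules, by 2.5 kcal/mol, and going from the gas phase to the SMD (solvation model based on density) continuum model of acetonitrile at B3LYP-D3(BJ)/def2-SVP, in electronic energy, raises the barrier, counted from the separated molecules, by 2.0 kcal/mol.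

That leaves where the step leads. The path shows a -103.4 kcal/mol reaction energy at ωB97M-V/def2-TZVP//B3LYP-D3(BJ)/def2-SVP in the gas phase, in electronic energy, between the minima at the two ends of the path. Its geometry level gives a -99.6 kcal/mol reaction energy at B3LYP-D3(BJ)/def2-SVP in the gas phase, in electronic energy, between the minima at the two ends of the path. The free molecules give a -107.5 kcal/mol reaction energy at ωB97M-V/def2-TZVP//B3LYP-D3(BJ)/def2-SVP in the gas phase, in electronic energy, between the separate, relaxed molecules of the two sides. The blind forecast of -74.0 kcal/mol for the reaction energy in electronic energy between the separate, relaxed molecules of the two sides at ωB97M-V/def2-TZVP//B3LYP-D3(BJ)/def2-SVP in the gas phase lies 33.5 kcal/mol over the calculated value.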